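Which bonds are made and which change order in `C[C:5]#[N+:4][S-:7].C1C[C:2](=[O:1])C1>>C[C:5]1=[N:4][S:7][C:2]2(CCC2)[O:1]1`, and how high is the barrier of this step?

As drawn, from left to right, this step is a 1,3-dipolar cycloaddition of a nitrile sulfide to a carbonyl group.

Two bonds form, C5-O1 and S7-C2. O1-C2 drops to a single bond, and C5-N4 is drawn triple on the left and double on the right. The nitrile sulfide carries a methyl group on C5; its N4 bears a formal positive charge and its terminal S7 a formal negative charge. The partner is cyclobutanone, in which the carbonyl carbon C2 is a member of a four-membered carbon ring and is double-bonded to O1. The product has no formal charges and holds a five-membered ring of C5, N4, S7, C2 and O1. C2 is the spiro atom shared with the four-membered ring.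

Barriers are heights above the separated molecules; the barriers told here are electronic energies, all at B3LYP-D3(BJ)/def2-SVP; every structure stays as optimised in the gas phase; a solvent model changes the energy alone.

This step's barrier stands at 4.5 kcal/mol in the gas phase and at 10.3 kcal/mol in a conductor-like polarizable continuum model of acetonitrile, a shift of +5.8 kcal/mol with the change of medium.

Looking at all 49 counted steps of this class, a median shift of +3.8 kcal/mol is found, and a span of +2.1 kcal/mol to +5.4 kcal/mol for eight of ten; this step, itself counted, lies above that span.

When a further step of the class is taken up, the class's rule gives that step's barrier in the conductor-like model of acetonitrile as the one in the gas phase plus 3.8 kcal/mol; the margin on that is 1.7 kcal/mol, the span's greatest distance from the median; the margin is as wide as the shift scatters in the class and says nothing of a model's accuracy.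

With this step's own numbers the rule reads 4.5 kcal/mol plus 3.8 kcal/mol, or 8.3 kcal/mol; the calculation in the conductor-like model of acetonitrile gives 10.3 kcal/mol, and that leaves 2.0 kcal/mol, outside the margin; without the 3.8 kcal/mol of the rule the gap is 5.8 kcal/mol.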